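Start with what sits on and next to the reacting atoms in the drawing: `Fc1c(F)c(F)c([C:3]2=[CH:4][CH2:10][CH:7]=[CH:9][CH2:6]2)c(F)c1F>>Fc1c(F)c(F)c(-[c:3]2[cH:4][cH:10][cH:7][cH:9][cH:6]2)c(F)c1F.[H][H]`. As drawn, from left to right, this step is a loss of dihydrogen from a cyclohexa-1,4-diene to an arene.

What do you see at those atoms? The six-membered carbon ring of the diene `Fc1c(F)c(F)c([C:3]2=[CH:4][CH2:10][CH:7]=[CH:9][CH2:6]2)c(F)c1F` holds two methylene carbons, C10 and C6, opposite each other, and each carries two hydrogens: H10 is one of the pair on C10, H6 one of the pair on C6. Which neighbours do they have? C10 stands between C4 and C7, each of which bears one hydrogen. C6 stands between C9, which also bears one hydrogen, and C3, which bears no hydrogen and carries the pentafluorophenyl group. That group has five fluorine atoms on its ring.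

And what must change? H10-C10 breaks and C6-H6 breaks, one hydrogen leaving each methylene carbon, and H10-H6 forms, which gives the dihydrogen `[H][H]`. In the ring, C10-C4, C10-C7, C3-C6 and C6-C9, all single in the diene, gain double-bond character. C4-C3 and C9-C7 are the double bonds of the diene, and the product `Fc1c(F)c(F)c(-c2ccccc2)c(F)c1F` draws all six ring bonds as bonds of an arene ring.

Every barrier is taken from the reactant at its lowest located minimum; every structure stays as optimised in the gas phase; a solvent model changes the energy alone; barriers are told in electronic energy, at B3LYP-D3(BJ)/def2-SVP. This step's barrier is 45.7 kcal/mol in a conductor-like polarizable continuum model of acetonitrile and 45.9 kcal/mol in the SMD (solvation model based on density) continuum model of acetonitrile, a shift of +0.2 kcal/mol with the change of model. Looking at all 117 counted steps of this class, the same change of model shifts the barrier by +0.3 kcal/mol in the median, and by +0.2 kcal/mol to +0.3 kcal/mol in eight of ten; this step is one of the counted; it lies at the lower edge of that span. Turning to a further step of this class, its barrier in the conductor-like model of acetonitrile plus 0.3 kcal/mol stands for the one in the SMD model of acetonitrile, the margin being 0.1 kcal/mol, the farthest that the span runs from its median; the margin is as wide as the shift scatters in the class and says nothing of a model's accuracy. Worked through for this step, 45.7 kcal/mol plus 0.3 kcal/mol equals 46.0 kcal/mol; in the SMD model of acetonitrile the calculation finds 45.9 kcal/mol, a distance of 0.1 kcal/mol, inside the margin; the barrier in the conductor-like model of acetonitrile, left as it is, lies 0.2 kcal/mol from the value computed in the SMD model of acetonitrile.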